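Every bond in this molecule stands unchanged on both sides of the step, and the two ends are drawn alike: `CN1CC[CH:3]([N:6]([C:2](=[O:1])[CH2:4]n2c(-c3ccoc3)c(C3CCCCC3)c3ccc(C(=O)O)cc32)[CH3:5])CC1`. No bond forms or breaks: this is a turn around the carbon-nitrogen bond of a tertiary amide. The carbonyl carbon C2 holds O1, the methylene carbon C4 and N6. N6 in turn holds the methyl carbon C5 and C3, a ring carbon of a piperidine whose own ring nitrogen bears a methyl group. OrbMol v2 (a neural network potential) gave both geometries and energies. Beyond C4 lies an indole, attached through its ring nitrogen, and that indole carries a furan ring, a cyclohexyl group and, on its benzene ring, a carboxylic acid. The moving part is the bond C2-N6, with O1 and C4 on one end and C3 and C5 on the other.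

The drawing leaves several matters open. Which of C3 and C5 stands beside O1 at each end? Along which path do these two atoms pass the carbonyl? How far does C2-N6 stretch on the way? Do the three bonds at N6 stay in one plane, or does the centre fold? Do the neighbouring groups stay still while the bond turns? And what does the passage cost in energy?

The two ends settle the first question. In the form it leaves C3 stands on the side of O1, and in the form it reaches C5 does. Two torsions then follow the passage from end to end. At the saddle point the torsion O1-C2-N6-C3 comes to 61°; it is about -10° in the form it leaves and about 175° in the form it reaches. In the form it leaves the torsion angle O1-C2-N6-C5 is about 170°, at the transition state -71°, in the form it reaches about -5°. At the transition state C3 and C5 straddle the carbonyl plane and lean toward O1.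

The bonds around the carbonyl carbon come next. C2-N6 goes from 1.36 Å through 1.43 Å in the transition structure to 1.36 Å. C2-O1 goes from 1.22 Å in the form it leaves to 1.20 Å at the transition state and to 1.22 Å in the form it reaches. In the form it leaves C2-C4 is 1.54 Å, at the transition state 1.52 Å, in the form it reaches 1.54 Å. The potential aims to copy ωB97M-V with def2-TZVPD. The nitrogen centre takes its own part in the motion. The sum of the three bond angles at N6 reads about 340° at the transition state, against 360° in the form it leaves and 360° in the form it reaches. The neighbours join in as well, on both sides of the moving bond. The group joined through C3-N6 turns as well, and a turn about C2-C4 comes with the motion.

The last question concerns energy. Barriers count from the starting form, as gas-phase electronic energy, if nothing else is said. The step passes through a saddle point 16.4 kcal/mol above the start in electronic energy, and it carries a free energy barrier of 16.0 kcal/mol at 298 K (Grimme's treatment of low modes). The path began from a single starting conformer. The two ends can then be set against each other. The step ends 1.7 kcal/mol above its start in electronic energy. In free energy at 298 K, end minus start is 2.0 kcal/mol. The same saddle point stands as a barrier of 14.7 kcal/mol in electronic energy for the way back. The account closes with the extent of the path it covers. Only one of the two ways over the top was followed.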